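`CC[C@@H:6]1[CH:2]=[CH:8][CH2:9][S@:4](=O)[O:1]1`

An ethyl group sits on C6, the ring carbon that also carries O1. C6 is joined to C2, and a double bond links C2 to C8. C9 is a methylene group between C8 and S4, and S4 carries a further oxygen by a double bond besides its link to O1. The ring has six atoms: C6, C2, C8, C9, S4 and O1. The step as drawn is `CC[C@@H:6]1[CH:2]=[CH:8][CH2:9][S@:4](=O)[O:1]1>>CC/[CH:6]=[CH:2]/[CH:8]=[CH2:9].O=[S:4]=[O:1]`.

The step drawn here, read from left to right, is a retro-hetero-Diels-Alder loss of sulfur dioxide from a sultine to a diene.

Which bonds change? C9-S4 and C6-O1 break. C9-C8 and C2-C6 each rise to a double bond, C8-C2 drops to a single bond, and O1-S4 rises to a double bond.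

How high should the climb be? The forecaster reasoned that C6-O1 and C9-S4 would both loosen readily. It thought the first would be polarized and the second weak. It expected the ethyl group to stabilize positive character on C6. The forecaster argued that the growing conjugation of the diene should ease the path. It expected a barrier below those of ordinary carbon rings opening this way.

What of the energy of the products? The forecaster reasoned that two sigma bonds would be traded for one pi bond and the extra sulfur-oxygen pi bond of free sulfur dioxide. It thought entropy would be the main driving force, so it expected the products to lie somewhat above the reactant in electronic energy. The forecaster assumed that the new conjugation and the stable trans diene would keep that excess small.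

What follows is electronic energy at ωB97M-V/def2-TZVP on geometries from B3LYP-D3(BJ)/def2-SVP in the gas phase wherever nothing else is named, with each barrier counted from the reactant at its lowest located minimum.

How high is the saddle point? The calculation finds a barrier in electronic energy above the reactant at its lowest located minimum at ωB97M-V/def2-TZVP//B3LYP-D3(BJ)/def2-SVP in the gas phase that comes to 23.3 kcal/mol. The blind forecast of 27.0 kcal/mol for the barrier in electronic energy above the reactant at its lowest located minimum at ωB97M-V/def2-TZVP//B3LYP-D3(BJ)/def2-SVP in the gas phase lies 3.7 kcal/mol over the calculated value.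

Does the count depend on its starting point? The minimum at the reactant end of the path is a zero of its own, and from there the climb comes out as a barrier in electronic energy above the minimum at the reactant end of the path at ωB97M-V/def2-TZVP//B3LYP-D3(BJ)/def2-SVP in the gas phase that comes to 22.6 kcal/mol.

What do other levels make of the same structures? Keeping the structures of the saddle point and of the minima on both sides as B3LYP-D3(BJ)/def2-SVP gave them, the barrier in electronic energy above the reactant at its lowest located minimum in the gas phase is 19.8 kcal/mol at B3LYP-D3(BJ)/def2-SVP, 17.7 kcal/mol at B3LYP/6-31G(d), 18.1 kcal/mol at B3LYP-D3(BJ)/6-31G(d), 25.6 kcal/mol at M06-2X/6-311+G(d,p) and 23.3 kcal/mol at ωB97M-V/def2-TZVP. Set against the level of the geometries, in electronic energy in the gas phase, the change from B3LYP-D3(BJ)/def2-SVP to B3LYP/6-31G(d)//B3LYP-D3(BJ)/def2-SVP lowers the barrier, counted from the reactant at its lowest located minimum, by 2.1 kcal/mol. Next comes a second comparison: in electronic energy in the gas phase, the change from B3LYP-D3(BJ)/def2-SVP to B3LYP-D3(BJ)/6-31G(d)//B3LYP-D3(BJ)/def2-SVP lowers the barrier, counted from the reactant at its lowest located minimum, by 1.7 kcal/mol. The third goes the other way: in electronic energy in the gas phase, the change from B3LYP-D3(BJ)/def2-SVP to M06-2X/6-311+G(d,p)//B3LYP-D3(BJ)/def2-SVP raises the barrier, counted from the reactant at its lowest located minimum, by 5.8 kcal/mol.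

Where does the step lead? The step shows a reaction energy of 6.7 kcal/mol in electronic energy between the minima at the two ends of the path at ωB97M-V/def2-TZVP//B3LYP-D3(BJ)/def2-SVP in the gas phase. It also shows a reaction energy of 8.6 kcal/mol in electronic energy between the minima at the two ends of the path at B3LYP-D3(BJ)/def2-SVP in the gas phase. It has, too, a reaction energy of 9.7 kcal/mol in electronic energy between the separate, relaxed molecules of the two sides at ωB97M-V/def2-TZVP//B3LYP-D3(BJ)/def2-SVP in the gas phase. The blind forecast of 6.0 kcal/mol for the reaction energy in electronic energy between the separate, relaxed molecules of the two sides at ωB97M-V/def2-TZVP//B3LYP-D3(BJ)/def2-SVP in the gas phase lies 3.7 kcal/mol under the calculated value.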